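`c1ccc([C:2]#[N+:5][S-:9])cc1.COC(=O)CC[C:8]#[CH:7]>>COC(=O)CC[c:8]1[c:2](-c2ccccc2)[n:5][s:9][cH:7]1`

`c1ccc([C:2]#[N+:5][S-:9])cc1.CC(=O)OCC[C:8]#[CH:7]>>CC(=O)OCC[c:8]1[c:2](-c2ccccc2)[n:5][s:9][cH:7]1`

Read from left to right, both reactions drawn here are of one class: each is a 1,3-dipolar cycloaddition of a nitrile sulfide to an alkyne.

Between the two alkynes one group changes: a (methoxycarbonyl)methyl group in the (methoxycarbonyl)methyl member, an acetoxymethyl group in the acetoxymethyl member. It is the same ester function put in backwards. In the (methoxycarbonyl)methyl member the chain ends at the carbonyl carbon, which carries a methoxy oxygen, and that makes a methyl ester. In the acetoxymethyl member the chain ends at an oxygen, which carries an acetyl group, and that makes an acetate.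

The other partner is the same in both members: benzonitrile sulfide, with a phenyl ring on C2, C2 triple-bonded to N5, and N5 bonded to S9. N5 bears the positive charge and S9 the negative one. Each alkyne is terminal: C7 carries the hydrogen and C8 carries the chain. The changed group sits on the methylene attached to C8, one carbon removed from that reacting atom, and no bond to it is made or broken.

In both members two new bonds form: C2-C8 joins the nitrile carbon to the inner alkyne carbon, and S9-C7 joins the sulfur to the terminal alkyne carbon. No bond breaks. C2-N5 and C8-C7 stay in place as ring bonds.

Each product is an isothiazole, a five-membered ring of three carbons, one nitrogen and one sulfur. The phenyl ring stays on C2, the hydrogen on C7, and the chain with its changed group on C8, which lies between them.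

The energies at both levels rest on the geometries optimised at B3LYP-D3(BJ)/def2-SVP; the zero of both barriers is the separated molecules; no lower barrier is named where the two lie within 1.0 kcal/mol; all barriers here are electronic energies in the gas phase.

At B3LYP/def2-SVP, the (methoxycarbonyl)methyl member has a barrier of 20.6 kcal/mol and the acetoxymethyl member one of 18.7 kcal/mol; the gap is 1.9 kcal/mol, and the lower barrier is the acetoxymethyl member's.

For the (methoxycarbonyl)methyl member the barrier at B3LYP-D3(BJ)/def2-SVP is 7.3 kcal/mol, for the acetoxymethyl member it is 7.8 kcal/mol: 0.5 kcal/mol apart, and so too close to call.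

The (methoxycarbonyl)methyl member's barrier moves by -13.3 kcal/mol from B3LYP/def2-SVP to B3LYP-D3(BJ)/def2-SVP, the acetoxymethyl member's by -10.9 kcal/mol; the gap, the acetoxymethyl member's barrier less the (methoxycarbonyl)methyl member's, goes from -1.9 kcal/mol to +0.5 kcal/mol: a move of 2.4 kcal/mol.

Over 343 counted pairs, made of 273 reactions of this class, by size, the median move is 7.8 kcal/mol for a barrier and 0.3 kcal/mol for a gap, and eight gaps of ten move by 0.9 kcal/mol or less; of the 128 pairs whose gap is called at B3LYP/def2-SVP, the order at B3LYP-D3(BJ)/def2-SVP is the same in 87, the reverse in 10 and too close to call in 31; the count takes in this pair too.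

If a further pair of this class is in question, the estimate of the gap at B3LYP-D3(BJ)/def2-SVP is the gap at B3LYP/def2-SVP, to within 0.9 kcal/mol in eight cases of ten; a barrier by itself moves by 7.8 kcal/mol in the median, at least twice as far as a gap (0.3 kcal/mol); none of these numbers says how accurate either level is.

This pair's gap moves by 2.4 kcal/mol, beyond the allowance of 0.9 kcal/mol; the acetoxymethyl member has the lower barrier at B3LYP/def2-SVP; at B3LYP-D3(BJ)/def2-SVP the two are too close to call.

How often such an estimate holds was counted on some computed cases of the class; for further cases it may hold less often.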